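`c1ccccc1[C@@H]1C2=C(OC(=C1C#N)N)[CH2:5][N:6]([CH2:1]C2=O)[C:4]([c:7]1[cH:2]cccc1)=[O:3]`

N6 carries the ring methylenes C1 and C5, and C4 carries O3 and a phenyl ring through C7. C1 sits beside the ring ketone, and C5 sits on the ring alkene, on the carbon that also bears the ring oxygen. Here is the molecule: `c1ccccc1[C@@H]1C2=C(OC(=C1C#N)N)[CH2:5][N:6]([CH2:1]C2=O)[C:4]([c:7]1[cH:2]cccc1)=[O:3]`. The moving part is the C4-N6 bond. The motion is a rotation about the bond from carbon to nitrogen of a tertiary amide. Both methylenes belong to the ring that holds N6, and C4 lies outside that ring as the head of a benzoyl group. The source of the coordinates and energies is OrbMol v2, a neural network potential. The forecast came first, and the forecaster had the drawing, the kind of step and a note on the starting form, and no number.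

The forecaster reasoned that the barrier came mainly from losing the donation of the nitrogen lone pair into the carbonyl, with the bond taking on single-bond character at the saddle point. It judged that the phenyl on C4 competed for the carbonyl's electron demand and, twisted at the start by crowding against the ring methylenes, could conjugate better as the amide turned. It thought that the ketone beside C1 and the vinylic group on C5 pulled electron density away and made N6 a poorer donor. It also figured that N6 could pyramidalize at the saddle point for some relief, and that the gas phase removed the stabilization of the polar starting form. From all this it concluded that the barrier sat below that of a simple dialkyl amide. Seeing C1 and C5 as alike methylenes, it took the end rotamers to be about equal in energy and the path to be nearly symmetric.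

Now for the calculation, energies first. Energies are gas-phase electronic energy, counted from the starting form. The path has a climb of 11.6 kcal/mol to the saddle point. The path began from one initial conformer. On the barrier the forecaster offered 13.0 kcal/mol, which is 1.4 kcal/mol too high. The end lies 1.0 kcal/mol below the start. The profile also gives 12.6 kcal/mol for the reverse step.

Next, the axis itself. C4-N6 passes from 1.38 Å through 1.45 Å at the top of the barrier to 1.38 Å. The guess of 1.44 Å for the axis at the saddle point lay 0.01 Å too short.

Then the torsions around it. In the starting form the torsion angle O3-C4-N6-C1 is about 0°, at the top of the barrier 62°, in the final form about 150°. At the top of the barrier the torsion O3-C4-N6-C5 comes to -64°; it is about -155° in the starting form and about 0° in the final form. The side of O3 is held by C1 in the starting form and by C5 in the final form. At the top of the barrier both groups on N6 lean toward O3, one on each face of the carbonyl plane.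

Now the geometry at the nitrogen. The angle sum at N6 moves from 356° through about 335° at the top of the barrier to 353°. Just one of the two paths over the top was followed.

Last, the neighbours on C4. In the starting form C4-O3 is 1.21 Å, at the top of the barrier 1.21 Å, in the final form 1.22 Å. At the top of the barrier C4-C7 measures 1.49 Å; it is 1.50 Å in the starting form and 1.50 Å in the final form. C4-C7 turns as well on the way. In the starting form the departure from flat about C4-C7 is about 45°, at the top of the barrier about 0°, in the final form about 45°. OrbMol v2 was built to copy ωB97M-V with def2-TZVPD.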